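Notes on a pair of reactions. Tert-butyl member: `CC(C)(C)/[CH:2]=[N+:1](/C)[O-:4].[CH:9]#[CH:5]>>CC(C)(C)[C@H:2]1[N:1](C)[O:4][CH:5]=[CH:9]1`. Methyl member: `C/[CH:2]=[N+:1](/C)[O-:4].[CH:9]#[CH:5]>>C[C@@H:2]1[N:1](C)[O:4][CH:5]=[CH:9]1`.

The pair shown is made of two reactions of a single class: each time, from left to right as drawn, a 1,3-dipolar cycloaddition of a nitrone to an alkyne.

Same in both: the alkyne on the left-hand side, with its triple bond between C9 and C5, and the five labelled atoms. Left-hand side of each member: two molecules, the nitrone, with the positive formal charge on N1 and the negative one on O4, plus that alkyne. Right-hand side: one molecule, a five-membered ring running C2, N1, O4, C5, C9, with no formal charges. Two bonds are new there, C2-C9 and O4-C5. No drawn bond is gone outright. C2-N1 is double on the left-hand side and single on the right-hand side; C9-C5 is triple on the left-hand side and double on the right-hand side. Now the one change between the members: the group on C2, tert-butyl in the tert-butyl member, methyl in the methyl member. It sits directly on an atom whose bonds change, on both sides: on the left-hand side on the doubly bonded C2 of the nitrone, on the right-hand side on the ring carbon between N1 and C9. O4 and C5 are further off, with N1 or C9 between them and C2.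

Structures are not part of the comparison: reactants and products are those of B3LYP-D3(BJ)/def2-SVP, and so are the harmonic frequencies; two reaction energies within 1.0 kcal/mol of each other are too close to call; otherwise the more negative one is named as the lower; for both members the reaction energy is taken between the separate, relaxed molecules of the two sides, right-hand side less left-hand side; what is compared throughout is the reaction energy at B3LYP-D3(BJ)/def2-SVP in the gas phase; the conditions behind a free energy are an ideal gas at 1 atm for each molecule, and 298.15 K; a product that is one molecule has less free motion than the two reactants had, and only the free energy counts that loss of entropy.

In electronic energy, -51.9 kcal/mol is computed as the reaction energy of the tert-butyl member, -49.4 kcal/mol as that of the methyl member: a difference of 2.5 kcal/mol, and the tert-butyl member lies lower.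

In free energy the reaction energy of the tert-butyl member is -36.7 kcal/mol and that of the methyl member -33.7 kcal/mol, so that the tert-butyl member lies 3.0 kcal/mol lower.

Run the methyl member's reaction forwards and the tert-butyl member's backwards, on paper: the energy of that exchange is the methyl member's reaction energy less the tert-butyl member's.

The tert-butyl member's reaction energy shifts by +15.2 kcal/mol between electronic energy and free energy; the methyl member's shifts by +15.7 kcal/mol; the difference reads +2.5 kcal/mol in electronic energy and +3.0 kcal/mol in free energy and so changes by 0.5 kcal/mol.

The count for this class covers 480 pairs built from 459 reactions: a reaction energy shifts by 16.8 kcal/mol in the median, a difference by 0.5 kcal/mol (sizes only); eight in ten differences change by 1.1 kcal/mol at most; for the 313 pairs that can be ranked in electronic energy, the ranking in free energy is the same in 283, reversed in none and too close to call in 30; this pair was itself counted for the class.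

On a further pair from this class, the difference in free energy can be put equal to the one in electronic energy, a rule that is off by 1.1 kcal/mol or less eight times out of ten; the ranking is kept in 283 of 313 ranked pairs; single reaction energies are shifted at least twice as much, 16.8 kcal/mol against 0.5 kcal/mol in the median; agreement between the two settings is counted; the accuracy of the harmonic treatment is a separate matter.

For this pair the rule is off by 0.5 kcal/mol, a miss within the 1.1 kcal/mol that covers eight pairs in ten; in electronic energy as in free energy, the lower reaction energy belongs to the tert-butyl member.

How often such an estimate holds was counted on some computed cases of the class; for further cases it may hold less often.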